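The bonds change in a ring of five atoms at the saddle point of this step: `CC[N+:2](=[CH2:8])[O-:5].CO[C:9](C)=[CH2:3]>>CC[N:2]1[CH2:8][CH2:3][C@@:9](C)(OC)[O:5]1`. Those five atoms are C8, N2, O5, C9 and C3, and the saddle point is the exo one. Endo and exo go by the alkene's methyl group here, and not by its ether group. The step drawn here, read from left to right, is a 1,3-dipolar cycloaddition of a nitrone to an alkene.

Start with the two partners. In `[CH2:8]=[N+:2]([O-:5])CC`, N2 carries the ethyl group, a double bond to C8 and the oxygen O5; N2 bears the plus charge and O5 the minus charge. In `[CH2:3]=[C:9](C)OC`, C3 is a methylene end, double-bonded to C9, and C9 carries a methyl group and a methoxy group. Two bonds form: C8-C3 and O5-C9. C8-N2 drops to a single bond, and C3-C9 drops to a single bond. The product `CC[N:2]1[CH2:8][CH2:3][C@@:9](C)(OC)[O:5]1` is a five-membered ring with N2 and O5 joined to each other, and the methyl and methoxy groups both stay on C9.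

Anyone planning this reaction has two open questions. How high is the barrier at each level of theory? And how far does each level stand from the one that produced the structures?

The saddle point and the minima on both sides were optimised at B3LYP-D3(BJ)/def2-SVP in gas phase; every other level here is a single-point energy on those same structures. For the numbers, energies are given in electronic energy at B3LYP-D3(BJ)/def2-SVP in the gas phase and a barrier is counted from the separated molecules, unless something else is named. The optimised structures start us off with an 8.3 kcal/mol barrier in electronic energy above the separated molecules at B3LYP-D3(BJ)/def2-SVP in the gas phase. A change of basis set alone leads to an 8.0 kcal/mol barrier in electronic energy above the separated molecules at B3LYP-D3(BJ)/6-31G(d)//B3LYP-D3(BJ)/def2-SVP in the gas phase. Another functional on that same basis set gives a 10.5 kcal/mol barrier in electronic energy above the separated molecules at M06-2X/6-31G(d)//B3LYP-D3(BJ)/def2-SVP in the gas phase. A third functional, with its own basis set, comes out at a 14.2 kcal/mol barrier in electronic energy above the separated molecules at ωB97X-D/6-311+G(d,p)//B3LYP-D3(BJ)/def2-SVP in the gas phase.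

Now the reaction energies, in the same order of levels. The calculation starts from a reaction energy of -33.5 kcal/mol in electronic energy between the separate, relaxed molecules of the two sides at B3LYP-D3(BJ)/def2-SVP in the gas phase. The change of basis set leads to a reaction energy of -35.8 kcal/mol in electronic energy between the separate, relaxed molecules of the two sides at B3LYP-D3(BJ)/6-31G(d)//B3LYP-D3(BJ)/def2-SVP in the gas phase. The second functional gives a reaction energy of -44.6 kcal/mol in electronic energy between the separate, relaxed molecules of the two sides at M06-2X/6-31G(d)//B3LYP-D3(BJ)/def2-SVP in the gas phase. The third comes out at a reaction energy of -35.3 kcal/mol in electronic energy between the separate, relaxed molecules of the two sides at ωB97X-D/6-311+G(d,p)//B3LYP-D3(BJ)/def2-SVP in the gas phase.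

That leaves the barriers side by side, again in the same order. For the change of basis set, set against B3LYP-D3(BJ)/def2-SVP, B3LYP-D3(BJ)/6-31G(d)//B3LYP-D3(BJ)/def2-SVP moves the barrier, counted from the separated molecules, by 0.3 kcal/mol: the two values count as about the same; both barriers are in electronic energy in the gas phase. For the second functional, set against B3LYP-D3(BJ)/def2-SVP, M06-2X/6-31G(d)//B3LYP-D3(BJ)/def2-SVP raises the barrier, counted from the separated molecules, by 2.2 kcal/mol; both barriers are in electronic energy in the gas phase. For the third, set against B3LYP-D3(BJ)/def2-SVP, ωB97X-D/6-311+G(d,p)//B3LYP-D3(BJ)/def2-SVP raises the barrier, counted from the separated molecules, by 5.9 kcal/mol; both barriers are in electronic energy in the gas phase.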